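`CCOC1=[CH:1][C@@H:2]2[N:7]=[N:9][C@@:5]1(C)[N:6]=[N:10]2`

Both reactions share one bicyclic skeleton and one set of drawn bond changes. Two bridgehead carbons, C2 and C5, are linked by three bridges of two atoms each: N7 and N9, N6 and N10, and a carbon-carbon double bond that ends in C1. C5 bears a methyl group and C2 bears a hydrogen. In both reactions C5-N6 breaks and N10-C2 breaks, N6 and N10 leave as dinitrogen, and a six-membered ring with two adjacent nitrogens remains, as drawn for the ethoxy member: `CCOC1=[CH:1][C@@H:2]2[N:7]=[N:9][C@@:5]1(C)[N:6]=[N:10]2>>CCOc1[c:5](C)[n:9][n:7][cH:2][cH:1]1.[N:10]#[N:6]`.

One group differs. The ethoxy member `CCOC1=[CH:1][C@H:2]2[N:10]=[N:6][C@:5]1(C)[N:9]=[N:7]2` carries an ethoxy group on the unlabelled carbon of the double bond, and the methyl member `CC1=[CH:1][C@H:2]2[N:10]=[N:6][C@:5]1(C)[N:9]=[N:7]2` carries a methyl group in that position. That carbon is bonded to C1 and to C5. The changed group stands next to C5, an atom that loses a bond. C2, at the other bridgehead, loses a bond too, and the group's carbon has no direct bond to it.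

What does this exchange do to the barrier? What happens at the transition state to the bond beside the group, and what happens to the bond at the other bridgehead? Where does each reaction end?

The setting, unless another is named: electronic energy, ωB97M-V/def2-TZVP//B3LYP-D3(BJ)/def2-SVP, the gas phase, with a barrier measured from the reactant at its lowest located minimum. In the calculation, from the methyl member to the ethoxy member the barrier in electronic energy above the reactant at its lowest located minimum at ωB97M-V/def2-TZVP//B3LYP-D3(BJ)/def2-SVP in the gas phase goes up by 1.3 kcal/mol, from 1.9 kcal/mol to 3.2 kcal/mol.

The two saddle points can now be examined one bond at a time. Bond orders are Wiberg bond orders in the IAO basis and charges are IAO charges, at B3LYP-D3(BJ)/def2-SVP. The group stands beside C5, and the inquiry opens with C5-N6, set against N10-C2 across the skeleton. C5-N6 at the transition state of the ethoxy member, 1.68 Å, and N10-C2, 1.68 Å, are about the same. C5-N6 at the transition state of the methyl member, 1.68 Å, and N10-C2, 1.68 Å, are about the same.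

How far has each breaking bond come? N10-C2 and C5-N6 are about equally far along at the transition state of the ethoxy member, and C5-N6 and N10-C2 are about equally far along at the transition state of the methyl member.

The two saddle points can also be set side by side, atom by atom, for the four atoms that lose a bond. The two members are about the same in the C5-N6 distance, the N10-C2 distance, the charge on C5, the charge on N6, the charge on N10 and the charge on C2, all at the transition state. As for the position of the saddle point on the path, the transition state is early in both members.

Where do the two reactions end, once dinitrogen has separated from the six-membered ring? The reaction energy in electronic energy between the separate, relaxed molecules of the two sides at ωB97M-V/def2-TZVP//B3LYP-D3(BJ)/def2-SVP in the gas phase for the ethoxy member, -63.4 kcal/mol, is lower than that for the methyl member, -61.7 kcal/mol.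

One last comparison returns to the barriers. The barrier in electronic energy above the reactant at its lowest located minimum at B3LYP-D3(BJ)/def2-SVP in the gas phase for the methyl member, 1.0 kcal/mol, and that for the ethoxy member, 2.0 kcal/mol, are about the same.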